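Student: which way round does this nitrone add to this alkyne, and how do the two orientations compare?

Good question, and we can begin with the drawings alone. One partner is `C/[N+:7]([O-:4])=[CH:6]/c1ccc(F)cc1`. Its carbon C6 carries a hydrogen and the fluorophenyl ring, and it is double-bonded to N7. That nitrogen bears a methyl group and the oxygen O4, which carries nothing else. The other partner is `N#CC[C:3]#[CH:5]`. Its triple bond joins C5, which bears a single hydrogen, to C3, which bears the cyanomethyl group. So one end of the alkyne is bare and the other is substituted, and the two ends of the nitrone are also different atoms.

Now look for what has to happen. The two termini of the nitrone, C6 and O4, must each attach to one end of the triple bond. Two bonds form, and the product holds a five-membered ring containing N7 and O4 side by side. The fork lies in the pairing, and there are exactly two ways to do it.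

On the substituted carbon at oxygen path, `C/[N+:7]([O-:4])=[CH:6]/c1ccc(F)cc1.N#CC[C:3]#[CH:5]>>C[N:7]1[O:4][C:3](CC#N)=[CH:5][C@@H:6]1c1ccc(F)cc1`, C6-C5 forms and O4-C3 forms, which leads to `CN1OC(CC#N)=C[C@@H]1c1ccc(F)cc1`. On the substituted carbon at carbon path, `C/[N+:7]([O-:4])=[CH:6]/c1ccc(F)cc1.N#CC[C:3]#[CH:5]>>C[N:7]1[O:4][CH:5]=[C:3](CC#N)[C@H:6]1c1ccc(F)cc1`, C6-C3 forms and O4-C5 forms, which leads to `C[N:7]1[O:4][CH:5]=[C:3](CC#N)[C@H:6]1c1ccc(F)cc1`. Both paths use the same atoms in the same roles apart from that swap. In each product C6-N7 has dropped to a single bond, and the old triple bond between C3 and C5 remains as a double bond.

Before any energy appears, try reasoning from these drawings as a forecaster did. The forecaster reasoned that the aryl-bearing C6 would want the bare alkyne carbon C5 as its partner. It reasoned that the substituted C3 would then meet the bare oxygen O4. The forecaster judged that the cyanomethyl group would pull only weakly on the triple bond. It argued that the larger orbital coefficient on the unsubstituted end would pair best with the carbon end of the dipole. On the rival path the cyanomethyl group would have to pass close to the aryl ring on C6, and that should raise the barrier. The forecaster expected that the substituted carbon at oxygen path would have the lower barrier.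

The level is ωB97M-V/def2-TZVP//B3LYP-D3(BJ)/def2-SVP in the gas phase, the energies are given in electronic energy and a barrier is counted from the separated molecules, unless something else is named. The blind forecast that the substituted carbon at oxygen path would have the lower barrier does not hold: the barrier in electronic energy above the separated molecules at ωB97M-V/def2-TZVP//B3LYP-D3(BJ)/def2-SVP in the gas phase on the substituted carbon at carbon path, 12.3 kcal/mol, and that on the substituted carbon at oxygen path, 12.5 kcal/mol, are about the same.

Let us walk each path to its saddle point, then. On each one the reacting atoms C3, C5, C6, N7 and O4 form a ring of five atoms. Along the path that joins the oxygen to the substituted carbon, the optimised structure has lengths of 2.20 Å for C6-C5 and 2.05 Å for O4-C3 at the transition state of the substituted carbon at oxygen path. The rival path has lengths of 2.24 Å for C6-C3 and 1.99 Å for O4-C5 at the transition state of the substituted carbon at carbon path.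

How far have those bonds come at these points? To answer that we need a measure: the bond orders are of Wiberg's kind, in the IAO basis, at B3LYP-D3(BJ)/def2-SVP. On that measure, O4-C5 and C6-C3 are about equally far along at the transition state of the substituted carbon at carbon path. For the position of the saddle points along the way, the transition state is early in both paths. Setting the two side by side, the two paths are about the same in the mean share of their change in bond order that the two forming bonds have made and the synchronicity, all at the transition state.

Now back to your question about the comparison. The barrier in electronic energy above the separated molecules at ωB97M-V/def2-TZVP//B3LYP-D3(BJ)/def2-SVP in the gas phase of the substituted carbon at oxygen path and that of the substituted carbon at carbon path lie 0.2 kcal/mol apart, which counts as about the same. The substituted carbon at carbon path and the substituted carbon at oxygen path lie too close to name a winner.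

Two comparisons remain for you to weigh. For the products, the reaction energy in electronic energy between the separate, relaxed molecules of the two sides at ωB97M-V/def2-TZVP//B3LYP-D3(BJ)/def2-SVP in the gas phase on the substituted carbon at carbon path, -50.0 kcal/mol, and that on the substituted carbon at oxygen path, -50.1 kcal/mol, are about the same. For the barriers from the method behind the geometries, the barrier in electronic energy above the separated molecules at B3LYP-D3(BJ)/def2-SVP in the gas phase on the substituted carbon at carbon path, 8.0 kcal/mol, and that on the substituted carbon at oxygen path, 8.4 kcal/mol, are about the same.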